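Student: How do I work out what happens in this imine and amine reaction, and how high the climb is?

Tutor: Start with the drawing, `[H]/[N:8]=[CH:3]/C(=C)C.C[NH:4]C>>C=C(C)[CH2:3][NH:8][N:4](C)C`. Look at the groups on the named atoms. On the left, C3 holds one hydrogen of its own and is joined to a carbon that bears a methyl group and a methylene end. C3 is doubly bonded to N8, and N8 carries a single hydrogen. The partner has N4 with two methyl groups and one hydrogen, H4. On the right, the former H4 sits on C3, N8 is bonded to N4, and N4 still has both methyl groups.

The list of changes can be read from that. C3-H4 forms and N4-N8 forms, N4-H4 breaks, and C3-N8 drops to a single bond. At the transition state the reacting atoms form a ring of four atoms.

What would one expect from the structures alone? The forecaster reasoned that this pairing was awkward. It reasoned that C3 was the electrophilic end of the double bond and that N8 was the basic end, so that N4 would get poor help in bonding to N8. The forecaster expected H4 to travel to C3 as something closer to a hydride than a proton, which an amine nitrogen would be reluctant to give. The forecaster thought the isopropenyl group would lower the reactivity of the double bond further. A four-membered ring with a hydrogen in one corner and no catalyst should add to the cost of the climb.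

Inside the saddle, the forecaster expected N4-N8 to change first, since the lone pair of N4 could engage N8 while H4 was still firmly on N4. The forecaster reasoned that the transfer to C3 would lag and would carry the system over the top. The transition state should sit roughly midway between the reactants and the product. The path should run in one stage, with no intermediate on the way.

Now to the calculation, and two conventions for everything that comes next. Barriers are counted from the complex of the two partners; unless something else is named they are given in electronic energy, in the gas phase, at B3LYP-D3(BJ)/def2-SVP. Bond orders are Wiberg bond orders in the IAO basis.

Take a point near the start of the stretch in which the bonds change, and look at where H4 and the two nitrogens stand there. 6% into the stretch of the path in which the bonds change, the electronic energy at B3LYP-D3(BJ)/def2-SVP in the gas phase stands at 32.3 kcal/mol above the complex of the two partners; C3-H4 is 2.39 Å long (bond order 0.01), N4-N8 is 2.04 Å long (0.17), N4-H4 is 1.01 Å long (0.90).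

Where does the transition state lie? The transition state lies at 72% of the stretch of the path in which the bonds change. The blind forecast that the transition state would be central holds: judged by how far the bond changes have come, the transition state is central.

The next thing to look at is how H4 stands towards N4 and C3 at that top. 72% into the stretch of the path in which the bonds change, the electronic energy at B3LYP-D3(BJ)/def2-SVP in the gas phase stands at 68.1 kcal/mol above the complex of the two partners; C3-H4 is 1.76 Å long (bond order 0.25), N4-N8 is 1.49 Å long (0.93), N4-H4 is 1.14 Å long (0.61). The point at 72% of that stretch is not the path's end: its energy stands 59.4 kcal/mol above the minimum at the product end of the path. The calculation gives a reaction energy of 8.7 kcal/mol in electronic energy between the minima at the two ends of the path at B3LYP-D3(BJ)/def2-SVP in the gas phase.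

How high is the climb itself? The top comes out as a 68.1 kcal/mol barrier in electronic energy above the complex of the two partners at B3LYP-D3(BJ)/def2-SVP in the gas phase. Beside it stands a 67.8 kcal/mol barrier in electronic energy above the complex of the two partners at ωB97M-V/def2-TZVP//B3LYP-D3(BJ)/def2-SVP in the gas phase. The blind forecast of 50.0 kcal/mol for the barrier in electronic energy above the complex of the two partners at B3LYP-D3(BJ)/def2-SVP in the gas phase was 18.1 kcal/mol too low.

Which of the two new bonds moves sooner? N4-N8 reaches half of its change at 41% of the stretch of the path in which the bonds change, and C3-H4 reaches half of its change at 80% of that stretch. N4-N8 is further along than C3-H4 at the transition state. As for the sequence of these two, the blind forecast that N4-N8 would change before C3-H4 along the path holds: along the path C3-H4 lags behind N4-N8.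

And N4-H4, the bond that breaks? Along the path N4-H4 lags behind N4-N8, and along the path N4-H4 and C3-H4 change together.

How many stages does all of this take? The blind forecast that the path would run in one stage holds: the path runs in one stage.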